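`C[N:6]=[N+:4]=[N-:8].N#Cc1cccc([C:7]#[CH:3])c1>>C[n:6]1[n:4][n:8][c:7](-c2cccc(C#N)c2)[cH:3]1`

`C[N:6]=[N+:4]=[N-:8].c1coc([C:7]#[CH:3])n1>>C[n:6]1[n:4][n:8][c:7](-c2ncco2)[cH:3]1`

The two reactions drawn here belong to one class: read from left to right, each is a 1,3-dipolar cycloaddition of an azide to an alkyne.

Same in both reactions: the azide is methyl azide, with the methyl group on N6, N4 in the middle of the chain and N8 at its end. The other partner is a terminal alkyne each time, with hydrogen on C3 and a ring group on C7. Two bonds form, N6-C3 and N8-C7, and none breaks as drawn. That joins N6, N4, N8, C7 and C3 into a ring of five atoms.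

The one change is the ring group on C7. C7 gains a bond in the reaction, so the group sits directly on a reacting atom, and C3 is its neighbour across the alkyne. In the 3-cyanophenyl member, it is a benzene ring with a cyano group meta to the alkyne. In the oxazol-2-yl member, it is an oxazole, a ring of five atoms holding one oxygen and one nitrogen, attached through the carbon between those two.

Each product is a triazole with the methyl group on N6, hydrogen on C3 and the ring group, carried over intact, on C7.

Which barrier is the lower is said only for gaps over 1.0 kcal/mol; every barrier below is an electronic energy in the gas phase; the zero of both barriers is the separated molecules; the energies at both levels rest on the geometries optimised at B3LYP-D3(BJ)/def2-SVP.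

At M06-2X/def2-TZVP the barrier is 21.9 kcal/mol for the 3-cyanophenyl member and 20.8 kcal/mol for the oxazol-2-yl member: the oxazol-2-yl member has the lower barrier, by 1.1 kcal/mol.

At ωB97M-V/def2-TZVP the calculation gives 19.5 kcal/mol for the 3-cyanophenyl member and 18.5 kcal/mol for the oxazol-2-yl member; at 1.0 kcal/mol apart the two are too close to call.

The change from M06-2X/def2-TZVP to ωB97M-V/def2-TZVP moves the 3-cyanophenyl member's barrier by -2.4 kcal/mol and the oxazol-2-yl member's by -2.3 kcal/mol; taken as the oxazol-2-yl member's barrier less the 3-cyanophenyl member's, the gap is -1.1 kcal/mol at M06-2X/def2-TZVP and -1.0 kcal/mol at ωB97M-V/def2-TZVP, a move of 0.1 kcal/mol.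

Taking the counted pairs of the class together, 420 pairs of 327 reactions, a gap moves by 0.1 kcal/mol in the median where a barrier moves by 2.6 kcal/mol (sizes alone), and by 0.3 kcal/mol or less in eight pairs of ten; of the 229 pairs whose gap is called at M06-2X/def2-TZVP, the order at ωB97M-V/def2-TZVP is the same in 217, the reverse in none and too close to call in 12; this pair is among those counted.

As for a further pair of this class, the gap at ωB97M-V/def2-TZVP is estimated as the gap at M06-2X/def2-TZVP, plus or minus 0.3 kcal/mol in eight cases of ten; a single barrier is another matter: its median move, 2.6 kcal/mol, is at least twice the gap's, 0.1 kcal/mol; these numbers leave aside how near either level comes to the truth.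

This pair's own move of the gap, 0.1 kcal/mol, lies within the 0.3 kcal/mol that covers eight cases of ten; the oxazol-2-yl member has the lower barrier at M06-2X/def2-TZVP; at ωB97M-V/def2-TZVP the two are too close to call.

How often such an estimate holds was counted on some computed cases of the class; for further cases it may hold less often.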